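`C[C:3](=O)[C@@H:1](O)/[C:2](C)=[CH:5]\C`

Let us begin at the whiteboard with the ring of four reacting atoms, C1, C2, C5 and C3, and write the reaction underneath: `C[C:3](=O)[C@@H:1](O)/[C:2](C)=[CH:5]\C>>C[C:3](=O)[C@@H:5](C)/[C:2](C)=[CH:1]/O`.

We read the left side atom by atom. C3 is a carbonyl carbon that also carries a methyl group, and its one link into the ring is the bond to C1. C1 is a stereocentre: it holds a hydroxyl group and a hydrogen, and it is joined to C2. C2 carries a methyl group and is double-bonded to C5, which holds a hydrogen and a methyl group of its own.

Now the right side. C3 is bonded to C5, and C5 has become the stereocentre. C1 keeps its hydroxyl group and its hydrogen, and it is now double-bonded to C2. So the carbonyl carbon has changed partners across C2.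

That gives us the list of changes. C3-C5 forms and C1-C3 breaks, one bond of each kind. C1-C2 rises to a double bond, and C2-C5 drops to a single bond.

We have two open questions for the climb: where does the transition state lie, and how high is it? Two conventions go on the board before we walk the path. What follows is electronic energy at B3LYP-D3(BJ)/def2-SVP in the gas phase wherever nothing else is named, with each barrier counted from the minimum at the reactant end of the path. Likewise, the bond orders are of Wiberg's kind, in the IAO basis.

Let us take C3 and its two partners, C1 and C5, near the start of the stretch that interests us. 2% into the stretch of the path in which the bonds change, the electronic energy at B3LYP-D3(BJ)/def2-SVP in the gas phase stands at 19.8 kcal/mol above the minimum at the reactant end of the path; C3-C5 is 2.59 Å long (bond order 0.07), C1-C3 is 1.63 Å long (0.87).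

Where on the path does the transition state lie? The transition state comes at 53% of the stretch of the path in which the bonds change, and judged by how far the bond changes have come, the transition state is central. Along the path the bonds change in one stage.

How high is it? The calculation gives a barrier in electronic energy above the minimum at the reactant end of the path at B3LYP-D3(BJ)/def2-SVP in the gas phase that comes to 59.3 kcal/mol. Beside it stands a barrier in electronic energy above the minimum at the reactant end of the path at ωB97M-V/def2-TZVP//B3LYP-D3(BJ)/def2-SVP in the gas phase that comes to 63.4 kcal/mol.

What do C3-C5 and C1-C3 measure at that summit? 53% into the stretch of the path in which the bonds change, the electronic energy at B3LYP-D3(BJ)/def2-SVP in the gas phase stands at 59.3 kcal/mol above the minimum at the reactant end of the path; C3-C5 is 2.08 Å long (bond order 0.41), C1-C3 is 2.05 Å long (0.40).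

We stay with C3 and its bonds to C5 and C1 on the far side of the summit. 73% into that stretch the energy stands at 43.4 kcal/mol; C3-C5 is 1.87 Å long (bond order 0.71), C1-C3 is 2.23 Å long (0.17). At 73% of that stretch the path is not yet at its end: the energy there lies 47.6 kcal/mol above the minimum at the product end of the path. The calculation gives a -4.2 kcal/mol reaction energy in electronic energy between the minima at the two ends of the path at B3LYP-D3(BJ)/def2-SVP in the gas phase.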